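The step runs thus: `[Rh+2:2]<-1<-2<-3<-4(<-[cH]5[cH]1[cH]2[cH-]4[cH]53)([O:4]C(=[O:3])C)<-[n:6]1c(cc(C(=O)Nc2nnc(s2)SC)c2c1cccc2)-c1[cH:1]cccc1>>[Rh+2:2]<-1<-2<-3<-4<-5(<-[O:4]=C([OH:3])C)(<-[cH]6[cH]1[cH]2[cH]4[cH-]63)[c:1]1c(-c2[n:6]5c3ccccc3c(C(=O)Nc3sc(SC)nn3)c2)cccc1` From the far end of the ligand, a methylthio group sits on a thiadiazole ring, and the ring carbon between nitrogen and sulfur carries the amide nitrogen. The amide carbonyl is attached to a quinoline, whose nitrogen N6 lends its electrons to Rh2. The quinoline carbon beside N6 bears a phenyl ring, and the ortho carbon C1 of that ring holds H1. At the start Rh2 bears cyclopentadienyl and acetate. Though it is not drawn, at the start C1 is in contact with Rh2. The acetate reaches Rh2 through O4 and ends in O3. The start is the form with one arm of the carboxylate free, and the cost of getting there from the chelate is not counted. The step is a carbon-hydrogen cleavage at rhodium in which a bound carboxylate takes the hydrogen. By the drawing, Rh2-C1 and H1-O3 form, and C1-H1 breaks. Coordinates and energies were produced by OrbMol v2 (a neural network potential). The system is a singly charged cation, treated without a counterion.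

The forecaster worked from the drawing, the kind of step and a note on the starting form, with no number in hand. It took the metal for a trivalent rhodium cation on a bare cyclopentadienyl ring, and reasoned that an aryl carbon already leaning on the metal, with the free acetate oxygen beside H1, left little reorganisation to pay for, while the positive charge acidified the C1-H1 bond. The unsubstituted ring, donating less than a permethylated one, seemed to it to keep the metal electrophilic and the path easy. Against this it set the turn of the aryl ring towards the quinoline plane and the fused benzo edge pressing on the cyclopentadienyl ring, and it gave the distant amide and thiadiazole only a mild role as an electron sink. It weighed the new metal-aryl bond and the chelate, with acetic acid kept on through O4, against the lost acetate bond, the lost carbon-hydrogen bond and some chelate strain, and settled on a step slightly downhill. For the saddle it pictured a fairly central transfer, with H1 shared and somewhat stretched from C1, and with the metal-carbon distance already only slightly longer than in the product.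

OrbMol v2 aims to copy ωB97M-V/def2-TZVPD; a small network taught at that level on similar steps corrected its electronic energies. The profile holds a first minimum, a transition state and a second minimum. Gas-phase electronic energy is meant, measured from the starting minimum. The path opens with a climb of 4.8 kcal/mol to the saddle point. One starting conformer underlies the barrier. On the barrier the forecaster named 10.5 kcal/mol, which is 5.7 kcal/mol too high. Counted from the start, the final form is 15.8 kcal/mol lower, with 20.6 kcal/mol for the reverse step as the calculated figure. The guess for the end minus the start, -2.5 kcal/mol, ended up 13.3 kcal/mol too high. The electronic energies hold no zero-point energy, while a hydrogen moves in this step.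

Rh2-C1 is 2.20 Å at the saddle, against 2.50 Å in the first minimum and 2.02 Å in the second minimum. For Rh2-C1 in the transition state the guess came to 2.19 Å, 0.01 Å too short. C1-H1 is 1.09 Å in the first minimum and 1.28 Å in the transition structure. The guess for C1-H1 in the transition structure, 1.34 Å, proved 0.06 Å too long. H1-O3 is 1.39 Å at the saddle point and 0.98 Å in the second minimum. The angle C1-H1-O3 is 166° at the transition state. In the end form acetic acid stays on Rh2 through O4, and C1 now sits on the metal beside N6. At the saddle point Rh2-O4 reads 2.06 Å; it is 2.02 Å in the first minimum and 2.14 Å in the second minimum. The angle N6-Rh2-C1 is 78° in the transition structure and 79° in the second minimum. At the transition state the angle O4-Rh2-C1 comes to 101°. Just this step of the cycle was calculated.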